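`Br/[CH:7]=[CH:8]/[CH:3]=[CH2:6].N#C/[CH:9]=[CH:5]\C#N`

Let us put the bonds on the board before anything else. Two bonds have to be made: C6-C9 forms, and C7-C5 forms. No bond is cut outright. Within the diene, C6-C3 drops to a single bond and C8-C7 drops to a single bond, while C3-C8 rises to a double bond. In the other molecule, C9-C5 drops to a single bond. With that list in hand we can draw the molecules.

The diene is `Br/[CH:7]=[CH:8]/[CH:3]=[CH2:6]`. It carries bromine on C7, and its other terminus, C6, is a plain methylene end. The partner is `N#C/[CH:9]=[CH:5]\C#N`, with one cyano group on C9 and one on C5, both on the same side of the double bond. The reacting atoms C6, C3, C8, C7, C5 and C9 form a ring of six atoms at the transition state, and the drawn product is a cyclohexene.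

Now the fork. The list of changing bonds is identical on both branches, so we tell them apart by name only. The exo path leads to `N#C[C@H:5]1[C@H:7](Br)[CH:8]=[CH:3][CH2:6][C@H:9]1C#N`, and the endo path leads to `N#C[C@@H:5]1[C@H:7](Br)[CH:8]=[CH:3][CH2:6][C@@H:9]1C#N`. The two products differ in the configuration at C9 and C5 relative to the carbon that bears bromine, C7.

We write our questions in the corner of the board. The two ends of the diene are unlike, one brominated and one bare: how long is each new bond at each saddle point? Where along the way from reactants to product does each transition state lie? How high is each barrier from the common zero? And which product lies lower in energy?

We begin with the exo geometry. In the optimised structure, C7-C5 at the exo transition state, 2.32 Å, is longer than C6-C9, 2.16 Å. Turning to the endo geometry, we find that C6-C9 at the endo transition state, 2.17 Å, is shorter than C7-C5, 2.32 Å. Setting the two saddle points side by side requires a word on how bond change is counted: the bond orders are of Wiberg's kind, in the IAO basis, at B3LYP-D3(BJ)/def2-SVP. On that footing, the two paths are about the same in the C6-C9 distance, the C7-C5 distance, the mean share of their change in bond order that the two forming bonds have made and the synchronicity, all at the transition state. As for the position along the way, the transition state is early in both paths.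

Geometry is done, and we go on to energies, which need a convention: unless something else is named, an energy here is an electronic energy at ωB97M-V/def2-TZVP on geometries from B3LYP-D3(BJ)/def2-SVP in the gas phase, and a barrier is counted from the separated molecules. Both paths start from the same two separated molecules, so one zero serves for both. For the heights, the calculation finds that the barrier in electronic energy above the separated molecules at ωB97M-V/def2-TZVP//B3LYP-D3(BJ)/def2-SVP in the gas phase on the endo path, 18.1 kcal/mol, and that on the exo path, 18.5 kcal/mol, are about the same. We may also ask what the geometry's own method says, and there the barrier in electronic energy above the separated molecules at B3LYP-D3(BJ)/def2-SVP in the gas phase on the endo path, 12.3 kcal/mol, and that on the exo path, 12.5 kcal/mol, are about the same.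

Next comes the product side, where the two cyclohexenes are distinct compounds. Computed for the two of them, the reaction energy in electronic energy between the separate, relaxed molecules of the two sides at ωB97M-V/def2-TZVP//B3LYP-D3(BJ)/def2-SVP in the gas phase on the exo path, -49.5 kcal/mol, is lower than that on the endo path, -47.1 kcal/mol.

That leaves the gap between the barriers and the verdict, which we write at the bottom of the board. For the gap, the barrier in electronic energy above the separated molecules at ωB97M-V/def2-TZVP//B3LYP-D3(BJ)/def2-SVP in the gas phase of the exo path and that of the endo path lie 0.4 kcal/mol apart, which counts as about the same. And for the verdict, the endo path and the exo path lie too close to name a winner.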